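What does the drawing tell before anything is computed? The step is `C/[N+:3]([O-:9])=[CH:8]/c1ccccc1F.N#CC[C:4]#[CH:2]>>C[N:3]1[O:9][CH:2]=[C:4](CC#N)[C@H:8]1c1ccccc1F`. C8 carries one hydrogen and a phenyl ring with fluorine on the ring carbon next to the point of attachment. N3 carries a methyl group and O9. C2 is the terminal alkyne carbon and carries one hydrogen, while C4 carries a methylene group that leads to the cyano group. As drawn, from left to right, this step is a 1,3-dipolar cycloaddition of a nitrone to an alkyne. C8-C4 and O9-C2 are the two bonds that form, and they close a ring of five atoms: N3, O9, C2, C4 and C8.

What should the climb to the saddle point be like? The forecaster reasoned that aryl conjugation would stabilise the dipole and raise the barrier a little. The forecaster argued that the cyano group should help only remotely, and that the alkyne should behave as a weak dipolarophile. The forecaster also reasoned that the linear alkyne carbons would have to bend. And the driving force? The forecaster reasoned that trading two pi bonds for two sigma bonds should release a great deal of energy. The forecaster expected the weak nitrogen-oxygen single bond and the lost aryl conjugation to temper that gain.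

A barrier means nothing until one knows what it counts. Here, energies are given in electronic energy at ωB97M-V/def2-TZVP//B3LYP-D3(BJ)/def2-SVP in the gas phase and a barrier is counted from the separated molecules, unless something else is named. How high is the saddle point on that count? The calculation arrives at a 12.8 kcal/mol barrier above the separated molecules, in electronic energy at ωB97M-V/def2-TZVP//B3LYP-D3(BJ)/def2-SVP in the gas phase. The blind forecast of 16.0 kcal/mol for the barrier in electronic energy above the separated molecules at ωB97M-V/def2-TZVP//B3LYP-D3(BJ)/def2-SVP in the gas phase proved 3.2 kcal/mol too high.

Is that the only figure to ask about? With zero-point energy included, the step shows a 13.8 kcal/mol barrier above the separated molecules, in electronic energy with zero-point energy at ωB97M-V/def2-TZVP//B3LYP-D3(BJ)/def2-SVP in the gas phase. Enthalpy comes next, with a 13.3 kcal/mol barrier above the separated molecules, in enthalpy at ωB97M-V/def2-TZVP//B3LYP-D3(BJ)/def2-SVP in the gas phase. And free energy? The harmonic treatment yields a 26.8 kcal/mol barrier above the separated molecules, in free energy (harmonic, 1 atm) at ωB97M-V/def2-TZVP//B3LYP-D3(BJ)/def2-SVP in the gas phase. What does that change of kind amount to at the geometry level? The barrier, counted from the separated molecules, rises by 14.0 kcal/mol when free energy (harmonic, 1 atm) takes the place of electronic energy at B3LYP-D3(BJ)/def2-SVP in the gas phase. What of the low modes? Treated after Grimme, they leave a 27.7 kcal/mol barrier above the separated molecules, in free energy (low modes after Grimme, 1 atm) at ωB97M-V/def2-TZVP//B3LYP-D3(BJ)/def2-SVP in the gas phase.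

One choice remains open. A standard state is the reference condition at which a free energy is counted: a fixed concentration for dissolved molecules, a fixed pressure for a gas. On the molar state, the harmonic treatment yields a 24.9 kcal/mol barrier above the separated molecules, in free energy (harmonic, 1 M) at ωB97M-V/def2-TZVP//B3LYP-D3(BJ)/def2-SVP in the gas phase. The treatment after Grimme then stands at a 25.8 kcal/mol barrier above the separated molecules, in free energy (low modes after Grimme, 1 M) at ωB97M-V/def2-TZVP//B3LYP-D3(BJ)/def2-SVP in the gas phase.

Where does the step lead? The path closes with a reaction energy that comes to -41.6 kcal/mol between the minima at the two ends of the path, in electronic energy at ωB97M-V/def2-TZVP//B3LYP-D3(BJ)/def2-SVP in the gas phase. The geometry method reports a reaction energy that comes to -36.7 kcal/mol between the minima at the two ends of the path, in electronic energy at B3LYP-D3(BJ)/def2-SVP in the gas phase. The last count brings a reaction energy that comes to -49.5 kcal/mol between the separate, relaxed molecules of the two sides, in electronic energy at ωB97M-V/def2-TZVP//B3LYP-D3(BJ)/def2-SVP in the gas phase. The blind forecast of -42.0 kcal/mol for the reaction energy in electronic energy between the separate, relaxed molecules of the two sides at ωB97M-V/def2-TZVP//B3LYP-D3(BJ)/def2-SVP in the gas phase proved 7.5 kcal/mol too high.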